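`Cc1ccc(-c2ccc3c(n2)CC(C)(C)C[C:2]3=[O:1])cc1.[IrH+:3]<-1<-2<-3<-45(<-[c-]6(C)[c]1(C)[c]4([c]3(C)[c]26C)C)<-[NH:5](C)CC[O:4]5`

We begin with the organic partner, a ketone: C2 carries O1 by a double bond and sits in a six-membered ring fused to a pyridine, and that pyridine bears a para-tolyl group on the carbon beside its nitrogen. Two methyl groups share one carbon of the six-membered ring, and the partner of this ketone is an iridium complex, which we write down with it: `Cc1ccc(-c2ccc3c(n2)CC(C)(C)C[C:2]3=[O:1])cc1.[IrH+:3]<-1<-2<-3<-45(<-[c-]6(C)[c]1(C)[c]4([c]3(C)[c]26C)C)<-[NH:5](C)CC[O:4]5>>Cc1ccc(-c2ccc3c(n2)CC(C)(C)C[C@H:2]3[OH:1])cc1.[Ir+:3]<-1<-2<-3<-45(<-[c]6(C)[c]4(C)[c]1(C)[c-]3([c]26C)C)[O:4]CC[N:5]5C`. A neural network potential named OrbMol v2 supplied both geometries and energies. Arrows mark ligand atoms that lend electrons to the metal, and arrows from neighbouring carbons stand for one side-on hold. What happens here is the reduction of a carbonyl group by an iridium hydride and the amine bound beside it. At the start Ir3 holds pentamethylcyclopentadienyl and an amino alkoxide. On the metal we read H3 on Ir3 and H5 on N5, while a two-carbon chain links O4 to N5 and closes a five-membered ring with Ir3. N5 also carries a methyl group. The charges drawn on the metal and on its ring cancel, and the complex is neutral. The two drawn molecules make up a single complex at the start and at the end. As drawn, C2-H3 and O1-H5 form while Ir3-H3 and N5-H5 break. The ketone ends as a secondary alcohol with one configuration drawn at C2, and the metal keeps both its ring ligand and the chain.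

Which way round does the ketone meet the metal? The aromatic ring on C2 faces the ring ligand of Ir3, and the opposite arrangement was not computed. Do the two hydrogens travel in step? We take the departures first. Ir3-H3 runs from 1.59 Å in the starting form to 1.94 Å at the top of the barrier. N5-H5 goes from 1.02 Å in the starting form to 1.15 Å at the top of the barrier. At the saddle point the hydride lies nearer to carbon than to the metal but still bridges both, and the proton is on the move. At the top of the barrier the angle N5-H5-O1 comes to 171°. Now the arrivals. At the top of the barrier C2-H3 is 1.23 Å, in the final form 1.10 Å. In the final form O1-H5 reads 0.98 Å. The saddle-point length of O1-H5 is left out, as the method fixes it less well. The carbonyl comes next on our board. At the top of the barrier O1-C2 comes to 1.33 Å; it is 1.22 Å in the starting form and 1.41 Å in the final form. Then we turn to the chelate around the metal. Ir3-N5 measures 2.10 Å at the top of the barrier, against 2.15 Å in the starting form and 1.96 Å in the final form. Ir3-O4 is 2.08 Å in the starting form, 2.01 Å at the top of the barrier and 1.97 Å in the final form.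

How tall is the climb, and where does it end? OrbMol v2 approximates ωB97M-V/def2-TZVPD, and a small network trained at that level on similar steps corrected the electronic energies. Zero-point energy is left out of the electronic energies, while a hydrogen moves in this step. Gas-phase electronic energy is meant, measured from the first minimum. On our board this step carries a barrier of 21.7 kcal/mol. One arrangement and conformer of the partners was followed, and a lower one is not ruled out. The second minimum sits 6.0 kcal/mol above the first. This is a single step of the cycle, from a complex treated as already formed.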